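Which bonds change in the step `CC[C@]1(C(=O)OC)C[C@@H:6]2[CH:1]=[N:5][C@H:7]1[N:3]=[N:9]2>>CC[C@]1(C(=O)OC)C[CH:6]=[CH:1][N:5]=[CH:7]1.[N:9]#[N:3]`, and between which labelled atoms?

As drawn, from left to right, this step is a retro-Diels-Alder loss of dinitrogen from the bicyclic adduct of an azine and an alkene.

An ethyl group and a methyl ester sit on one ring carbon, which is bonded directly to the reacting atom C7, and a methylene group links that same carbon to the reacting atom C6. C6 and C7 each bear one hydrogen. C6 is also bonded to C1 and N9, and C7 to N5 and N3. In the reactant, C1 is double-bonded to N5, and N3 is double-bonded to N9. The reactant is a bicycle: three bridges of two atoms each join its two bridgehead carbons. In the step, C6-N9 breaks and N3-C7 breaks. N3 and N9 form dinitrogen, a separate molecule, and N9-N3 rises to a triple bond. In the remaining ring, C6-C1 rises to a double bond, C7-N5 rises to a double bond, and N5-C1 drops to a single bond. No pair of atoms that is unbonded in the reactant becomes bonded in the products. The other product is a six-membered ring of five carbons and one nitrogen, with two double bonds and with the ethyl group and the methyl ester on its one ring carbon that bears no hydrogen.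

All energies are electronic energies in the gas phase; a reaction energy is the difference between the separate, relaxed molecules of the two sides; the geometries come from B3LYP-D3(BJ)/def2-SVP and stay the same at both levels. At M06-2X/def2-TZVP this step's reaction energy is -35.1 kcal/mol; at ωB97M-V/def2-TZVP it is -33.1 kcal/mol, a shift of +2.0 kcal/mol. Within the class, over 538 counted steps, the shift has a median of +2.1 kcal/mol, eight of ten from +1.8 kcal/mol to +2.5 kcal/mol; this step, one of those counted, lies inside that span. For a further step of this class, the reaction energy at ωB97M-V/def2-TZVP is estimated as the one at M06-2X/def2-TZVP plus 2.1 kcal/mol, allowing 0.4 kcal/mol, that span's farthest reach from its median; what the margin covers is the shift's spread among the counted steps, not the error of either level. Applied to this step, the rule turns -35.1 kcal/mol into -33.0 kcal/mol (plus 2.1 kcal/mol); at ωB97M-V/def2-TZVP the calculation gives -33.1 kcal/mol; the difference, 0.1 kcal/mol, is inside the margin.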